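In `CO[C@@H:8]([CH:9]=[CH2:4])[CH2:7][C:2](OC)=[CH2:1]>>CO/[CH:8]=[CH:9]/[CH2:4][CH2:1][C:2](OC)=[CH2:7]`, C4-C1 has to be made and C8-C7 has to be broken. The drawn structures show further changes around these two bonds: C9-C8 rises to a double bond and C7-C2 rises to a double bond, while C4-C9 drops to a single bond and C2-C1 drops to a single bond. Read along the reactant, the atoms in question run as an open chain, C4, C9, C8, C7, C2, C1, with a double bond at each end of it. One methoxy group stands on C8 and another on C2, and each stays on its carbon in the product. C4 and C1, the two methylene ends of the reactant, are neighbours in the product, and C7 is a methylene end there.

As drawn, from left to right, this step is a Cope rearrangement.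

The saddle point and the minima on both sides were optimised at B3LYP-D3(BJ)/def2-SVP, and every other level in this discussion is a single point on those structures. At the saddle point the reacting atoms form a ring of six atoms, and its shape is a chair. Two questions are open. How high does the saddle point stand above the reactant, and where does the product lie relative to the reactant? And how far do these numbers differ from one level to another?

The level is B3LYP-D3(BJ)/def2-SVP in the gas phase, the energies are given in electronic energy and a barrier is counted from the reactant at its lowest located minimum, unless something else is named. For the step as optimised, the calculation finds a 35.0 kcal/mol barrier in electronic energy above the reactant at its lowest located minimum at B3LYP-D3(BJ)/def2-SVP in the gas phase. The two ends of the step are separated by a reaction energy that comes to -4.8 kcal/mol in electronic energy between the reactant and the product, each at its lowest located minimum at B3LYP-D3(BJ)/def2-SVP in the gas phase. These two numbers belong to the level at which the structures were found, and they are the reference for what comes next.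

Two further levels remain, taken in turn on the structures already in hand. The next of them assigns the step a 37.5 kcal/mol barrier in electronic energy above the reactant at its lowest located minimum at B3LYP/6-31G(d)//B3LYP-D3(BJ)/def2-SVP in the gas phase. Its counterpart for the two ends is a reaction energy that comes to -4.6 kcal/mol in electronic energy between the reactant and the product, each at its lowest located minimum at B3LYP/6-31G(d)//B3LYP-D3(BJ)/def2-SVP in the gas phase. Set against B3LYP-D3(BJ)/def2-SVP, B3LYP/6-31G(d)//B3LYP-D3(BJ)/def2-SVP raises the barrier, counted from the reactant at its lowest located minimum, by 2.5 kcal/mol; both barriers are in electronic energy in the gas phase.

The remaining level assigns the step a 38.7 kcal/mol barrier in electronic energy above the reactant at its lowest located minimum at M06-2X/6-31G(d)//B3LYP-D3(BJ)/def2-SVP in the gas phase. Between the two ends it places a reaction energy that comes to -4.1 kcal/mol in electronic energy between the reactant and the product, each at its lowest located minimum at M06-2X/6-31G(d)//B3LYP-D3(BJ)/def2-SVP in the gas phase. Set against B3LYP-D3(BJ)/def2-SVP, M06-2X/6-31G(d)//B3LYP-D3(BJ)/def2-SVP raises the barrier, counted from the reactant at its lowest located minimum, by 3.7 kcal/mol; both barriers are in electronic energy in the gas phase.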